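`COB(OC)[C:7]1=[CH:9][C@@H:3]2[C:4](C)=[CH:6][C@H:10]1[C:8](=O)[O:11]2`

The dimethoxyboryl group sits on C7, and C7 is bonded to C10; the methyl group sits on C4, and C4 is bonded to C3. C10 and C3 are the two bridgeheads of the bicycle, joined by the lactone bridge of the carbonyl carbon C8 and the ring oxygen O11. The reaction as drawn is `COB(OC)[C:7]1=[CH:9][C@@H:3]2[C:4](C)=[CH:6][C@H:10]1[C:8](=O)[O:11]2>>COB(OC)[c:7]1[cH:10][cH:6][c:4](C)[cH:3][cH:9]1.O=[C:8]=[O:11]`.

What breaks? The bonds C10-C8 and C3-O11 both break, the carbon ring through C7, C9, C3, C4, C6 and C10 ends as a benzene ring, and C8 leaves with its two oxygens as carbon dioxide. The step drawn here, read from left to right, is a retro-Diels-Alder loss of carbon dioxide from the bicyclic adduct of a 2-pyrone and an alkyne.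

What should such a step cost, and what should it release? The forecaster reasoned that the ring would gain full conjugation once the bridge was cut. It reasoned that the two strong carbon-oxygen double bonds of carbon dioxide would add to that gain. The forecaster concluded that the reaction should be strongly downhill. The forecaster thought that the saddle point would still have to pay for the partial breaking of two sigma bonds. It judged that the boryl and methyl groups should matter only slightly.

How high is the barrier, then? What follows is electronic energy at ωB97M-V/def2-TZVP on geometries from B3LYP-D3(BJ)/def2-SVP in the gas phase wherever nothing else is named, with each barrier counted from the reactant at its lowest located minimum. For this saddle point the calculation gives a barrier of 21.4 kcal/mol in electronic energy above the reactant at its lowest located minimum at ωB97M-V/def2-TZVP//B3LYP-D3(BJ)/def2-SVP in the gas phase. The blind forecast of 26.0 kcal/mol for the barrier in electronic energy above the reactant at its lowest located minimum at ωB97M-V/def2-TZVP//B3LYP-D3(BJ)/def2-SVP in the gas phase was 4.6 kcal/mol too high.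

What happens to that number as the kind of energy changes? With zero-point energy the step shows a barrier of 19.5 kcal/mol in electronic energy with zero-point energy above the reactant at its lowest located minimum at ωB97M-V/def2-TZVP//B3LYP-D3(BJ)/def2-SVP in the gas phase. Enthalpy brings a barrier of 19.8 kcal/mol in enthalpy above the reactant at its lowest located minimum at ωB97M-V/def2-TZVP//B3LYP-D3(BJ)/def2-SVP in the gas phase. The harmonic free energy comes to a barrier of 18.6 kcal/mol in free energy (harmonic, 1 atm) above the reactant at its lowest located minimum at ωB97M-V/def2-TZVP//B3LYP-D3(BJ)/def2-SVP in the gas phase. The move to the other standard state gives a barrier of 18.6 kcal/mol in free energy (harmonic, 1 M) above the reactant at its lowest located minimum at ωB97M-V/def2-TZVP//B3LYP-D3(BJ)/def2-SVP in the gas phase. The treatment of low modes after Grimme gives each vibration an entropy between that of a harmonic oscillator and that of a free rotor, closer to the rotor the softer the vibration, while zero-point energy and enthalpy stay harmonic. That treatment leaves a barrier of 19.1 kcal/mol in free energy (low modes after Grimme, 1 atm) above the reactant at its lowest located minimum at ωB97M-V/def2-TZVP//B3LYP-D3(BJ)/def2-SVP in the gas phase. Its partner at the other standard state is a barrier of 19.1 kcal/mol in free energy (low modes after Grimme, 1 M) above the reactant at its lowest located minimum at ωB97M-V/def2-TZVP//B3LYP-D3(BJ)/def2-SVP in the gas phase.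

How far does the level of theory move the number? On the geometries optimised at B3LYP-D3(BJ)/def2-SVP, the saddle point's and those of the minima on both sides, the barrier in electronic energy above the reactant at its lowest located minimum in the gas phase comes to 16.8 kcal/mol at B3LYP-D3(BJ)/def2-SVP, 23.6 kcal/mol at M06-2X/6-31G(d), 22.3 kcal/mol at M06-2X/def2-TZVP, 20.2 kcal/mol at ωB97X-D/def2-TZVP and 21.4 kcal/mol at ωB97M-V/def2-TZVP. Pair by pair, set against B3LYP-D3(BJ)/def2-SVP, M06-2X/6-31G(d)//B3LYP-D3(BJ)/def2-SVP raises the barrier, counted from the reactant at its lowest located minimum, by 6.8 kcal/mol, both in electronic energy in the gas phase. Likewise, set against B3LYP-D3(BJ)/def2-SVP, M06-2X/def2-TZVP//B3LYP-D3(BJ)/def2-SVP raises the barrier, counted from the reactant at its lowest located minimum, by 5.5 kcal/mol, both in electronic energy in the gas phase. And set against B3LYP-D3(BJ)/def2-SVP, ωB97X-D/def2-TZVP//B3LYP-D3(BJ)/def2-SVP raises the barrier, counted from the reactant at its lowest located minimum, by 3.4 kcal/mol, both in electronic energy in the gas phase.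

Where does the step lead? The path ends on a -43.6 kcal/mol reaction energy in electronic energy between the minima at the two ends of the path at ωB97M-V/def2-TZVP//B3LYP-D3(BJ)/def2-SVP in the gas phase. The same two minima give a -49.1 kcal/mol reaction energy in electronic energy between the minima at the two ends of the path at B3LYP-D3(BJ)/def2-SVP in the gas phase. The separate molecules give a -39.7 kcal/mol reaction energy in electronic energy between the separate, relaxed molecules of the two sides at ωB97M-V/def2-TZVP//B3LYP-D3(BJ)/def2-SVP in the gas phase. On the energy of the whole reaction, the blind forecast of -42.0 kcal/mol for the reaction energy in electronic energy between the separate, relaxed molecules of the two sides at ωB97M-V/def2-TZVP//B3LYP-D3(BJ)/def2-SVP in the gas phase was 2.3 kcal/mol too low.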